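`CC(=O)[N-:9]/[N+:1](C)=[N:3]/C.CO[C:5](C)=[CH2:8]>>CO[C@@:5]1(C)[N:9](C(C)=O)[N:1](C)[N:3](C)[CH2:8]1`

`CC(=O)[N-:9]/[N+:1](C)=[N:3]/C.C[C:5](CC#N)=[CH2:8]>>CC(=O)[N:9]1[N:1](C)[N:3](C)[CH2:8][C@:5]1(C)CC#N`

The pair shown is made of two reactions of a single class: each time, from left to right as drawn, a 1,3-dipolar cycloaddition of an azimine to an alkene.

Both the methoxy member and the cyanomethyl member have the same azimine on the left-hand side, a chain of three nitrogen atoms, N9, N1 and N3. N9 carries an acetyl group and a formal negative charge, N1 a methyl group and a formal positive charge, and N3 a methyl group; N1 and N3 are joined by a double bond. Beside it stands an alkene with a methylene end at C8, while C5 carries a methyl group and the group that varies. The right-hand side of each reaction is one neutral molecule with a saturated ring of five atoms: C5, N9, N1, N3 and C8. Two bonds are new there, N3-C8 and N9-C5. N3-N1 drops to a single bond, C8-C5 drops to a single bond, and the formal charges on N9 and N1 are gone. Every pair of atoms bonded on the left-hand side is still bonded on the right-hand side. The two members differ in one group, and it sits on C5, an atom whose bonds change. The methoxy member has a methoxy group there, bonded through its oxygen. The cyanomethyl member has a cyanomethyl group there, bonded through its methylene carbon, which carries the cyano group. On the right-hand side, this group stands on the ring atom bonded to N9 and C8.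

What is compared throughout is the electronic reaction energy in the gas phase; right-hand side less left-hand side, taken between the separate, relaxed molecules of the two sides: that is either member's reaction energy; lower means further towards the negative; at 1.0 kcal/mol or less apart, two reaction energies are too close to call; the four numbers rest on the structures optimised at B3LYP-D3(BJ)/def2-SVP.

The reaction energies at B3LYP-D3(BJ)/def2-SVP are -43.9 kcal/mol (the methoxy member) and -44.9 kcal/mol (the cyanomethyl member); the two differ by 1.0 kcal/mol: too close to call.

Taken at ωB97M-V/def2-TZVP, the reaction energy is -45.1 kcal/mol in the methoxy member's case and -46.4 kcal/mol in the cyanomethyl member's; the difference comes to 1.3 kcal/mol, and the lower value belongs to the cyanomethyl member.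

Subtracting the methoxy member's reaction energy from the cyanomethyl member's gives the energy of a formal exchange: the cyanomethyl member's reaction forwards, the methoxy member's backwards.

As the level changes, the methoxy member's reaction energy shifts by -1.2 kcal/mol, the cyanomethyl member's by -1.5 kcal/mol; the difference was -1.0 kcal/mol and becomes -1.3 kcal/mol: a change of 0.3 kcal/mol.

From 222 reactions of this class 300 pairs were formed and counted: the median shift of a reaction energy is 1.4 kcal/mol in size, the median change of a difference 0.8 kcal/mol; eight in ten differences change by 1.4 kcal/mol or less; for the 235 pairs that can be ranked at B3LYP-D3(BJ)/def2-SVP, the ranking at ωB97M-V/def2-TZVP is the same in 214, reversed in none and too close to call in 21; this pair was itself counted for the class.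

In the case of one more pair from this class, take the difference at ωB97M-V/def2-TZVP to be its value at B3LYP-D3(BJ)/def2-SVP: within 1.4 kcal/mol of that value eight times out of ten; of the 235 ranked pairs the ranking survives in 214; one reaction energy alone shifts by 1.4 kcal/mol in the median, more than the 0.8 kcal/mol of a difference but short of double; agreement between the two settings is counted; the accuracy of either level is a separate matter.

Held against that rule, this pair's difference changes by 0.3 kcal/mol, within the rule's 1.4 kcal/mol; no ranking can be given at B3LYP-D3(BJ)/def2-SVP; at ωB97M-V/def2-TZVP the cyanomethyl member is the lower.

How often such an estimate holds was counted on some computed cases of the class; for further cases it may hold less often.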